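The groups at the reacting atoms can be read off the drawn reaction, `[H]/[N:7]=[CH:3]\C(=C)[C:4](C)([OH:2])[CH:9]=C>>C=C([CH:3]([NH2:7])[CH:9]=C)[C:4](C)=[O:2]`. A class means here the same pattern of bonds that form, break or change their order, between the same elements; its members are steps of two public data sets, computed anew. In the reactant, C4 is the carbon of a tertiary alcohol: it bears a methyl group, the hydroxyl group made up of O2 and H2, a vinyl group attached through C9, and an unlabelled carbon that carries a terminal methylene group. That unlabelled carbon is also bonded to C3, so a single carbon atom separates C3 from C4. C3 bears one hydrogen and is doubly bonded to N7, and N7 bears one hydrogen besides H2's future place: this end of the molecule is an imine whose nitrogen has no carbon substituent beyond C3. All atoms are drawn with zero formal charge, and reactant and product are isomers, one molecule on each side of the arrow. Two bonds break, C4-C9 and O2-H2, and two bonds form, C3-C9 and N7-H2. C4-O2 rises to a double bond, and C3-N7 drops to a single bond. The vinyl group thus changes its point of attachment from C4 to C3, and H2 passes from O2 to N7. The methyl group, the methylene group and the terminal double bond of the vinyl group stand as drawn on both sides. At the saddle point the reacting atoms form a ring of six atoms, in the sequence C3, C9, C4, O2, H2, N7. The product is a ketone at C4, and C3 bears a hydrogen, the vinyl group and an amino group.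

Geometries from B3LYP-D3(BJ)/def2-SVP; on them electronic energies in the gas phase, barriers from the minimum at the reactant end of the path. At B3LYP/def2-SVP this step's barrier is 75.8 kcal/mol, at B3LYP-D3(BJ)/def2-SVP 75.5 kcal/mol: a move by -0.3 kcal/mol. Of its class 31 steps are computed alike: for them that move has a median of -0.7 kcal/mol, and eight of ten lie between -1.4 kcal/mol and +0.1 kcal/mol: this step lies inside that span. In eight of ten or more of these steps the class's median, added to the barrier at B3LYP/def2-SVP, gave the barrier at B3LYP-D3(BJ)/def2-SVP to within 0.8 kcal/mol: on a next step of the class computed alike allow for that much. This step's own sum, 75.1 kcal/mol, misses its barrier at B3LYP-D3(BJ)/def2-SVP by 0.4 kcal/mol: within the allowance; without the median added the miss is 0.3 kcal/mol; this step is itself among the 31 steps counted.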